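I start with what is drawn. The diene is `C=C/C=C/Cl`, with labels `Cl/[CH:4]=[CH:1]/[CH:5]=[CH2:2]`. C4 carries a chlorine. C2 is a plain methylene end. C1 and C5 sit between them, each with one hydrogen. The other molecule is `N#C/C=C/Cl`, with labels `N#C/[CH:3]=[CH:9]/Cl`. Its double bond is C3-C9. C3 bears the cyano group. C9 bears a chlorine.

Now the product, `N#C[C@H:3]1[CH2:2][CH:5]=[CH:1][C@@H:4](Cl)[C@@H:9]1Cl`. I read the ring atom by atom: C3, C2, C5, C1, C4, C9, and back to C3. So a six-membered carbocycle has closed. C2-C3 forms. C4-C9 forms. That joins the methylene end to the carbon with the cyano group, and it puts the two chlorine-bearing carbons next to each other. C5-C1 rises to a double bond. C2-C5 drops to a single bond. C1-C4 drops to a single bond. C3-C9 drops to a single bond. Two bonds form, and nothing breaks outright.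

At the saddle point the reacting atoms form a ring of six atoms, and the calculation has it as endo. The saddle point and the minima on both sides were optimised at B3LYP-D3(BJ)/def2-SVP in the gas phase. Every other level is a single point on those geometries.

My questions are these. How high is the barrier at the geometry's own level? What does each of the other levels do to that number?

I need a convention before any energy: what follows is electronic energy at B3LYP-D3(BJ)/def2-SVP in the gas phase wherever nothing else is named, with each barrier counted from the separated molecules.

I take the shifts in order of the names, beginning with the same functional in other basis sets. For the first of them, in electronic energy in the gas phase, the change from B3LYP-D3(BJ)/def2-SVP to B3LYP/6-31G(d)//B3LYP-D3(BJ)/def2-SVP raises the barrier, counted from the separated molecules, by 11.2 kcal/mol (this shift includes the effect of dropping the dispersion correction). Next, in electronic energy in the gas phase, the change from B3LYP-D3(BJ)/def2-SVP to B3LYP-D3(BJ)/def2-TZVP//B3LYP-D3(BJ)/def2-SVP raises the barrier, counted from the separated molecules, by 3.8 kcal/mol.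

Now I keep that last basis set and walk through the other functionals. With the next level, in electronic energy in the gas phase, the change from B3LYP-D3(BJ)/def2-SVP to M06-2X/def2-TZVP//B3LYP-D3(BJ)/def2-SVP raises the barrier, counted from the separated molecules, by 5.6 kcal/mol. Then, in electronic energy in the gas phase, the change from B3LYP-D3(BJ)/def2-SVP to PBE0-D3(BJ)/def2-TZVP//B3LYP-D3(BJ)/def2-SVP raises the barrier, counted from the separated molecules, by 1.4 kcal/mol. And for the remaining one, in electronic energy in the gas phase, the change from B3LYP-D3(BJ)/def2-SVP to ωB97M-V/def2-TZVP//B3LYP-D3(BJ)/def2-SVP raises the barrier, counted from the separated molecules, by 6.2 kcal/mol.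

That covers the shifts. How high do the barriers themselves stand, level by level? Computed for this cycloaddition, on the geometries optimised at B3LYP-D3(BJ)/def2-SVP, the saddle point's and those of the minima on both sides, the barrier in electronic energy above the separated molecules in the gas phase comes to 14.2 kcal/mol at B3LYP-D3(BJ)/def2-SVP, 25.4 kcal/mol at B3LYP/6-31G(d), 18.0 kcal/mol at B3LYP-D3(BJ)/def2-TZVP, 19.8 kcal/mol at M06-2X/def2-TZVP, 15.5 kcal/mol at PBE0-D3(BJ)/def2-TZVP and 20.4 kcal/mol at ωB97M-V/def2-TZVP.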